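The bond to be made in `C/[CH:4]=[C:8](\C)[CH:9]=[O:5]>>C[C@@H:4]1[O:5][CH:9]=[C:8]1C` is C4-O5, and the bonds whose order has to change are C8-C4, C8-C9 and C9-O5. In this step a carbon-oxygen bond forms, a carbon-carbon single bond becomes a double bond, a carbon-carbon double bond becomes a single bond and a carbon-oxygen double bond becomes a single bond; the steps of its class, steps that start from one molecule, taken from a public data set and computed anew, all share this pattern of bonds between the same elements. Of a structure only the changing bonds, and which of them have an atom in common, decide on membership; 9 non-hydrogen atoms is the largest member's size. The reactant is an unsaturated aldehyde whose reacting atoms form an open chain: C4, C8, C9, O5. C4 carries a methyl group and a hydrogen and is joined by a double bond to C8. C8 carries the other methyl group and is linked by a single bond to C9, the aldehyde carbon, which carries a hydrogen and a double bond to O5. As drawn, the two methyl groups stand on the same side of the C8-C4 double bond, and C9 stands opposite the methyl group of C4. C4-O5 forms between the two ends of the chain, C8-C4 drops to a single bond, C8-C9 rises to a double bond and C9-O5 drops to a single bond. The product is an oxete, a four-membered ring of three carbons and one oxygen. In it, C4 bears a methyl group, a hydrogen, O5 and C8, and is a stereocentre, drawn as one enantiomer. O5 now bears two carbons, and the ring's double bond carries a methyl group at C8 and a hydrogen at C9. Gas phase, electronic energies, barriers from the minimum at the reactant end of the path; the geometries come from B3LYP-D3(BJ)/def2-SVP. +0.2 kcal/mol: by so much this step's barrier moves from B3LYP/def2-SVP, 50.7 kcal/mol, to B3LYP-D3(BJ)/def2-SVP, 50.9 kcal/mol. Eight of ten of the 123 steps of its class computed alike show a move between -0.2 kcal/mol and +0.7 kcal/mol, with a median of +0.3 kcal/mol: this step lies inside that span. A small median move, +0.3 kcal/mol: the allowance is what to mind; take the barrier at B3LYP/def2-SVP of a next step computed alike and add the median of its class; the barrier at B3LYP-D3(BJ)/def2-SVP should lie within 0.5 kcal/mol of that: eight of ten or more of the counted steps lay inside. This step's own two misses: 0.2 kcal/mol with nothing added, 0.1 kcal/mol with the median added (51.0 kcal/mol against 50.9 kcal/mol); the second is within the allowance. This step is one of the 123 steps counted.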